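What does the step `CC[C:8]#[CH:2].Cl[B:1](Cl)[Cl:4]>>CC/[C:8](=[CH:2]/[B:1](Cl)Cl)[Cl:4]` do to its two molecules, bond by bond? On the left stand two molecules. `[CH:2]#[C:8]CC` is a terminal alkyne, with a hydrogen on C2 and an ethyl group on C8 at the ends of its triple bond C2-C8. `Cl[B:1](Cl)[Cl:4]` is boron trichloride, with B1 carrying three chlorine atoms, Cl4 among them. As drawn, from left to right, this step is a haloboration of an alkyne, boron and the halogen adding to one side over four centres. On the right stands one molecule, `CC/[C:8]([Cl:4])=[CH:2]/[B:1](Cl)Cl`, an alkene with a dichloroboryl group. Two bonds are new on that side: C2-B1 joins the terminal carbon of the alkyne to boron, and C8-Cl4 joins the internal carbon, the one with the ethyl group, to chlorine. One bond is gone: B1-Cl4. C2-C8 is a triple bond on the left and a double bond on the right. As drawn, the ethyl group on C8 stands trans to B1 across that double bond. Geometries, harmonic frequencies and energies are all computed at B3LYP-D3(BJ)/def2-SVP in the gas phase; a reaction energy here is the product side's energy less the reactant side's, taken between the separate, relaxed molecules of the two sides; throughout this class two molecules become one. This step's reaction energy is -23.6 kcal/mol in electronic energy and -20.7 kcal/mol with zero-point energy: a correction of +2.9 kcal/mol. Every vibration keeps some energy even at absolute zero, its zero-point energy, and the correction is the change of that energy; where two molecules join, part of their translation and rotation turns into new vibrations, which add to the product side's zero-point energy. Taking every class together, over 30,156 computed steps in which two molecules become one, none larger than 28 non-hydrogen atoms, the median of the corrections is +4.5 kcal/mol and four in five fall between +3.4 kcal/mol and +5.6 kcal/mol; so the rule by the count of molecules reads, for a step of no known class: its electronic reaction energy plus 4.5 kcal/mol, with 1.1 kcal/mol as the margin. That margin comes from the classes counted, most of them cycloadditions, and holds less often outside them. Counting this class alone, 87 steps give a median correction of +2.7 kcal/mol, four in five between +2.4 kcal/mol and +3.0 kcal/mol; this step lies inside that range. The class's rule gives a further step's reaction energy with zero-point energy as its electronic reaction energy plus 2.7 kcal/mol, and its margin is 0.3 kcal/mol, and at least four in five of the counted corrections lie that near the median; such a margin covers the correction alone and says nothing of how accurate either reaction energy is. For this step the count of molecules alone leads to -19.1 kcal/mol, the calculation to -20.7 kcal/mol: a gap of 1.6 kcal/mol, outside the count's margin of 1.1 kcal/mol. The class's rule, worked likewise: -23.6 kcal/mol plus 2.7 kcal/mol gives -20.9 kcal/mol, and that lies 0.2 kcal/mol from the computed -20.7 kcal/mol, inside the class's margin of 0.3 kcal/mol; the nearer estimate is the class's.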